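`FC(F)[C@@:4]12O[C@@H:9]([CH:8]=[CH:6]1)[C:3](C(F)(F)F)=[C:7]2C(F)(F)F>>FC(F)[c:4]1o[cH:9][c:3](C(F)(F)F)[c:7]1C(F)(F)F.[CH:6]#[CH:8]`

`FC(F)(F)[C:3]1=[C:7](C(F)(F)F)[C@@:4]2(c3cccc(Cl)c3)O[C@@H:9]1[CH:8]=[CH:6]2>>FC(F)(F)[c:3]1[c:7](C(F)(F)F)[c:4](-c2cccc(Cl)c2)o[cH:9]1.[CH:6]#[CH:8]`

Read from left to right, both reactions drawn here are of one class: each is a retro-Diels-Alder loss of an alkyne from a 7-oxanorbornadiene to a furan.

The single change between the two structures is the group on C4: the difluoromethyl member carries a difluoromethyl group there, and the 3-chlorophenyl member carries a benzene ring with chlorine meta to the ring carbon bound to C4. The rest of the drawing is common to both reactants. A six-membered carbon ring runs through C4, C6, C8, C9, C3 and C7, and an oxygen atom bridges its two bridgeheads, C4 and C9. C9 bears a hydrogen atom. Between the bridgeheads lie two carbon-carbon double bonds: C8-C6, with a hydrogen atom on each carbon, and C7-C3, with a trifluoromethyl group on each carbon. In both reactions C4-C6 and C9-C8 break, and no bond forms between atoms that were unconnected. C4-C7 and C3-C9 each rise to a double bond, C7-C3 drops to a single bond, and C8-C6 rises to a triple bond. The changed group stands directly on C4, an atom of the breaking bond C4-C6; the chlorine of the 3-chlorophenyl member lies further off, on the benzene ring. C6 and C8 leave as ethyne. The other product is a furan, a five-membered ring of C4, the oxygen atom, C9, C3 and C7, which keeps the changed group on C4.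

Which barrier is the lower is said only for gaps over 1.0 kcal/mol; no structure is optimised anew for the other kind of energy: geometries and harmonic frequencies are those of B3LYP-D3(BJ)/def2-SVP; both members' barriers are counted from the reactant at its lowest located minimum; the level B3LYP-D3(BJ)/def2-SVP and the gas phase apply to every barrier here; the free energies are for 298.15 K, each molecule taken as an ideal gas at 1 atm.

The difluoromethyl member comes to a barrier of 37.0 kcal/mol in electronic energy, the 3-chlorophenyl member to one of 34.0 kcal/mol: the 3-chlorophenyl member has the lower barrier, by 3.0 kcal/mol.

The barriers in free energy are 33.4 kcal/mol for the difluoromethyl member and 31.2 kcal/mol for the 3-chlorophenyl member, a gap of 2.2 kcal/mol with the 3-chlorophenyl member as the lower.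

The change from electronic energy to free energy moves the difluoromethyl member's barrier by -3.6 kcal/mol and the 3-chlorophenyl member's by -2.8 kcal/mol; the gap between the two, counted as the 3-chlorophenyl member's barrier less the difluoromethyl member's, changes from -3.0 kcal/mol to -2.2 kcal/mol, by 0.8 kcal/mol.

With 202 pairs of 157 reactions of this class counted, a barrier's move has a median size of 3.7 kcal/mol, a gap's move one of 0.2 kcal/mol, and eight of ten gaps move by no more than 0.5 kcal/mol; where the gap is called in electronic energy, in 95 pairs, the order holds in free energy in 82, turns in none and is too close to call in 13; this pair is one of those counted.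

With a further pair of the class in view, the gap in electronic energy carries over to free energy as it is, within 0.5 kcal/mol in eight cases of ten; the barriers themselves move at least twice as far: 3.7 kcal/mol in the median against 0.2 kcal/mol; these numbers leave aside how near the harmonic treatment comes to the truth.

This pair's gap moves by 0.8 kcal/mol, beyond the allowance of 0.5 kcal/mol; the pair's order holds: the 3-chlorophenyl member has the lower barrier in electronic energy and in free energy.

How often such an estimate holds was counted on some computed cases of the class; for further cases it may hold less often.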